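Start with the small ring. `CC1(C)[NH:7][CH:8]1[OH:6]` is a three-membered ring: one carbon carries two methyl groups, N7 is the ring nitrogen, and C8 carries the hydroxyl group, O6 with its hydrogen H6. In the partner `C[CH:5]=[CH2:3]`, C5 carries a methyl group and C3 is the methylene end of the double bond.

The whole step as drawn: `CC1(C)[NH:7][CH:8]1[OH:6].C[CH:5]=[CH2:3]>>CC(C)([NH:7][CH:5](C)[CH3:3])[CH:8]=[O:6]`.

Reading across the arrow, the small ring is gone. O6-H6 breaks and C3-H6 forms, so H6 moves from oxygen to carbon, and C3 ends up as a methyl group. N7-C8 breaks and C5-N7 forms, so N7 now sits on C5 and carries an isopropyl group. C8-O6 rises to a double bond, which gives an aldehyde on the carbon with the two methyl groups, and C5-C3 drops to a single bond.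

At the saddle point the reacting atoms form a ring of six atoms: O6, C8, N7, C5, C3 and H6. That saddle point and the minima on both sides were optimised at B3LYP-D3(BJ)/def2-SVP. Every other level here is a single point on those geometries.

Two things are open. How high is this saddle point, and how far does that number differ from level to level?

Barriers are counted from the separated molecules; unless something else is named they are given in electronic energy, in the gas phase, at B3LYP-D3(BJ)/def2-SVP. For this step the calculation finds a 29.4 kcal/mol barrier in electronic energy above the separated molecules at B3LYP-D3(BJ)/def2-SVP in the gas phase.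

Next comes M06-2X/def2-TZVP, as a single point. This step now has a 37.3 kcal/mol barrier in electronic energy above the separated molecules at M06-2X/def2-TZVP//B3LYP-D3(BJ)/def2-SVP in the gas phase. Set against the geometry's own level, in electronic energy in the gas phase, the change from B3LYP-D3(BJ)/def2-SVP to M06-2X/def2-TZVP//B3LYP-D3(BJ)/def2-SVP raises the barrier, counted from the separated molecules, by 7.9 kcal/mol.

Then ωB97M-V/def2-TZVP, again as a single point. Here the step has a 36.6 kcal/mol barrier in electronic energy above the separated molecules at ωB97M-V/def2-TZVP//B3LYP-D3(BJ)/def2-SVP in the gas phase. Set against the geometry's own level once more, in electronic energy in the gas phase, the change from B3LYP-D3(BJ)/def2-SVP to ωB97M-V/def2-TZVP//B3LYP-D3(BJ)/def2-SVP raises the barrier, counted from the separated molecules, by 7.2 kcal/mol.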